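`C[C:9]1(C)[S:8][CH:1]=[CH:7][CH:3]=[C:4]1c1cccc([N+](=O)[O-])c1`

For S8-C9, the bond that has to break, the reaction reads `C[C:9]1(C)[S:8][CH:1]=[CH:7][CH:3]=[C:4]1c1cccc([N+](=O)[O-])c1>>C[C:9](C)=[C:4](c1cccc([N+](=O)[O-])c1)/[CH:3]=[CH:7]\[CH:1]=[S:8]`. The step drawn here, read from left to right, is a six-electron ring opening of a 2H-thiopyran, in which the bond from sulfur to the saturated ring carbon breaks, to an open-chain thiocarbonyl compound with a cis middle double bond. The reactant is a ring of six atoms, running S8, C1, C7, C3, C4, C9 and back to sulfur. Sulfur is divalent there, singly bonded to C1 and to C9. C9 is the saturated ring carbon and carries two methyl groups. C1, C7 and C3 each bear one hydrogen. C4 bears a phenyl ring with a nitro group at a meta position. The drawing places double bonds at C7-C1 and C4-C3, with C3-C7 as the single bond between them; S8-C1 and C9-C4 are single as well. No bond forms between atoms that were apart in the reactant. S8-C9 breaks, and the ring is lost. S8-C1 rises to a double bond, C9-C4 rises to a double bond and C3-C7 rises to a double bond. C7-C1 drops to a single bond and C4-C3 drops to a single bond. The product is an open chain with sulfur at one end, as a thiocarbonyl group on C1. At the other end, C9 is an alkene carbon with two methyl groups, doubly bonded to C4, the carbon with the nitrophenyl group. In this class one molecule passes through the saddle point; level, geometries and harmonic frequencies: B3LYP-D3(BJ)/def2-SVP; an ideal gas, 298.15 K, 1 atm; barriers count from the reactant at its lowest located minimum. The Gibbs free energy of activation is the electronic barrier plus the changes in zero-point energy and thermal enthalpy, plus the entropy term, which is minus the temperature times the change in entropy. In free energy the barrier of this step reads 21.2 kcal/mol, in electronic energy 22.7 kcal/mol: they differ by the correction, -1.5 kcal/mol. The entropy term alone comes to -0.2 kcal/mol: a single molecule keeps its translation and nearly all its rotation on the way to the saddle point. Counted over 53 of the class's steps, the correction has a median of -1.6 kcal/mol; the middle four fifths reach from -2.2 kcal/mol to -1.4 kcal/mol; the step told here lies inside that range. For a further step of the class: its electronic barrier less 1.6 kcal/mol, margin 0.6 kcal/mol: enough in at least four of five counted steps. Tried on this step: 22.7 kcal/mol with 1.6 kcal/mol taken off comes to 21.1 kcal/mol; the calculation gives 21.2 kcal/mol: 0.1 kcal/mol off, inside the margin. B3LYP-D3(BJ)/def2-SVP puts this step's electronic barrier too low: on the same geometries ωB97M-V/def2-TZVP gives 30.6 kcal/mol.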